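Here is the problem as we have it on the board. Ethanol, `CCO`, and the iminooxirane `[H]/N=C1\CO1` combine into one molecule, `CCNC1(O)CO1`, by the labelled reaction `[H]/[N:6]=[C:5]1\CO1.C[CH2:8][OH:3]>>C[CH2:8][NH:6][C:5]1([OH:3])CO1`. How high is the barrier, and what are the lengths of N6-C8, C5-O3 and C8-O3 at the transition state? The convention for the answer: unless something else is named, an energy here is an electronic energy at B3LYP-D3/TZVP in the gas phase, and a barrier is counted from the separate reactants, each as the data set optimised it on its own. Bond orders and charges are ours, at B3LYP-D3(BJ)/def2-SVP on the geometries of the RGD1 data set; the energies are that set's own, at B3LYP-D3/TZVP; the set assigned the saddle point to this reaction with a trained classifier, and it reports no path followed from it at a DFT level.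

We begin with what the drawings tell us. In the reactants O3 carries both a hydrogen and the methylene carbon C8 of the ethyl group, and N6 is double-bonded to C5, a carbon of the three-membered ring. In the product O3 keeps its hydrogen and sits on C5 as a hydroxyl group, while the ethyl group sits on N6. So it is the ethyl group that changes its partner. We list the changes: C5-O3 forms, N6-C8 forms, C8-O3 breaks, and C5-N6 drops to a single bond. The four reacting atoms O3, C5, N6 and C8 close a ring of four at the transition state.

Now, what would one say of this from the structures alone? The forecaster reasoned that handing over a saturated alkyl carbon inside so small a ring should be the costly part. It reasoned that the oxirane could make the imine carbon a readier partner for oxygen, but that this would help only the oxygen side of the change. It argued that nothing in the medium would stabilise the charge separation that it pictured. The forecaster concluded that the barrier should stand above that of an ordinary addition.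

For the climb the calculation gives a barrier in electronic energy at B3LYP-D3/TZVP in the gas phase (above the separate reactants, each as the data set optimised it on its own) that comes to 66.9 kcal/mol. On the barrier: the blind forecast of 52.0 kcal/mol for the barrier in electronic energy at B3LYP-D3/TZVP in the gas phase (above the separate reactants, each as the data set optimised it on its own) lies 14.9 kcal/mol under the calculated value. Between the two sides the calculation gives a -21.5 kcal/mol reaction energy in electronic energy at B3LYP-D3/TZVP in the gas phase (between the molecules of the two sides, each as the data set optimised it on its own). For the back reaction that leaves a reverse barrier of 88.4 kcal/mol in electronic energy at B3LYP-D3/TZVP in the gas phase (above the product as the data set optimised it on its own).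

Next the geometry. The forecaster thought that C5-O3 should be fairly advanced, since it judged the imine carbon a good acceptor. It expected N6-C8 to be long, because it pictured the old bond from carbon to oxygen as still largely present.

The saddle point of the calculation shows 2.50 Å for N6-C8 and 1.51 Å for C5-O3 and 2.05 Å for C8-O3 at the transition state. On the new bond to nitrogen: the forecast of 2.10 Å for N6-C8 is 0.40 Å shorter than the calculated value. On the new bond to oxygen: the forecast of 1.75 Å for C5-O3 is 0.24 Å longer than the calculated value.

How far has each bond come in that one picture? A word on the measures we use: charges are IAO charges and bond orders are Wiberg bond orders in the IAO basis, at B3LYP-D3(BJ)/def2-SVP on the data set's geometries. On the two forming bonds: C5-O3 has made 78% of its change in bond order at the transition state, and N6-C8 has made 36% of its change in bond order. On the breaking bond: C8-O3 has made 63% of its change in bond order. That bond is further broken than in the forecaster's picture, which had it still largely present. The ethyl carbon is what we look at next, and the calculation gives a bond order of 0.36 for N6-C8 beside a bond order of 0.36 for C8-O3. For the former double bond it gives a bond order of 1.30 for C5-N6. The charges at the two heteroatoms come out as a charge of -0.64 e on N6 and a charge of -0.47 e on O3. For the ring as a whole: on average the three forming and breaking bonds stand at 59% of their change in bond order, and the transition state is central.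

Answer: a barrier of 66.9 kcal/mol in electronic energy at B3LYP-D3/TZVP in the gas phase (above the separate reactants, each as the data set optimised it on its own); N6-C8 at 2.50 Å and C5-O3 at 1.51 Å and C8-O3 at 2.05 Å at the transition state.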